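What happens in `[Cl:8][C:5][Cl:9].C[Si](C)(C)[C:7]#[CH:1]>>C[Si](C)(C)[C:7]1=[CH:1][C@:5]1([Cl:8])[Cl:9]`, and how high is its barrier?

The bonds to make are C5-C1 and C5-C7, and both form in the same step. C1-C7 drops to a double bond. Nothing has to break outright: every atom of the two partners stays in the product, and no group leaves.

Let us take the partners one at a time. The carbene is `[Cl:8][C:5][Cl:9]`: its carbon, C5, carries the chlorines Cl8 and Cl9 and has no other neighbour, so it holds two bonds where the product will give it four. No atom of the carbene bears a formal charge as drawn. The alkyne is `C[Si](C)(C)[C:7]#[CH:1]`: C1 is the terminal carbon and bears the hydrogen, C7 bears the silicon of the trimethylsilyl group, and the triple bond joins the two of them.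

Now count the bonds at each atom in the product, `C[Si](C)(C)[C:7]1=[CH:1][C@:5]1([Cl:8])[Cl:9]`. C5 holds four bonds, to Cl8, Cl9, C1 and C7. C1 keeps its hydrogen and C7 keeps the silicon. Each of these two carbons has given up one of the bonds it shared with the other and has taken C5 in exchange. The product has a three-membered ring with a double bond inside it, a cyclopropene. Both chlorines stand on its saturated carbon, and the trimethylsilyl group stands on one of its two doubly bonded carbons.

So the whole reaction is one carbon atom joining both ends of a triple bond. What remains to ask is how high the saddle point on the way to that ring stands.

Each number in a solvent rests on single points at the gas-phase geometries, in electronic energy at B3LYP-D3(BJ)/def2-SVP, and is set against the gas phase; the barrier is counted from the complex of the two partners; up to 0.5 kcal/mol counts as about the same. The step in question is the addition of C5 to C1 and C7. For this addition the calculation gives a barrier of 3.6 kcal/mol in the gas phase. In the conductor-like model acetonitrile leaves the barrier unchanged to the tenth of a kcal/mol and toluene leaves it unchanged to the tenth of a kcal/mol: both count as about the same as in the gas phase. In SMD acetonitrile lowers the barrier by 0.8 kcal/mol and toluene lowers it by 0.9 kcal/mol. For toluene SMD leaves the barrier 0.9 kcal/mol below the conductor-like model's, the larger of the two gaps between the models. By charge is meant the IAO charge. The labelled atoms are C5 with its chlorines Cl8 and Cl9 and the alkyne carbons C1 and C7: C5-C1 and C5-C7 form, and C1-C7 drops to a double bond. Signs aside, the labelled atoms bear 0.27 e less charge at the transition state than at the reactant end of the path. Of every 100 steps computed alike whose labelled atoms bear over 0.10 e less charge, signs aside, at the transition state, acetonitrile in the conductor-like model lowers the barrier in 31, leaves it about the same in 36 and raises it in 33: this step is one of the 36 with about the same barrier; in SMD acetonitrile lowers this step's barrier.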